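Note to self, groups at the reacting atoms as drawn in `COC(=O)[c:3]1nc[cH:7][n:4][n:2]1.CC[C:5]#[CH:8]>>CC[c:5]1[c:3](C(=O)OC)nc[cH:7][cH:8]1.[N:4]#[N:2]`: a methyl ester on C3, an ethyl group on C5, and one hydrogen each on C7 and C8. As drawn, from left to right, this step is a Diels-Alder reaction of a triazine or pyridazine with an alkyne in which dinitrogen leaves in the same kinetic step. From the saddle point the path followed at this level leads down to the aromatic ring and dinitrogen and passes the bicyclic adduct's geometry without stopping at a minimum. The ring partner is a triazine: six ring atoms, three of them nitrogen, with N2 and N4 bonded to each other. C3 stands between N2 and the unlabelled ring nitrogen, and C7 stands between N4 and the unlabelled ring carbon. The other partner is a terminal alkyne, with C5 and C8 as its alkyne carbons. Two new carbon-carbon bonds form, C3-C5 and C7-C8, and these bridge the triazine from C3 to C7 with the alkyne carbons. Two bonds break, C3-N2 and N4-C7, and that releases N2 and N4 as dinitrogen, where N2-N4 is drawn as a triple bond. C5-C8, a triple bond in the alkyne, ends up as a ring bond of the pyridine product. C3 and C5 are neighbours in that pyridine, so the ester group and the ethyl group stand on adjacent ring carbons. The geometries are those optimised in the gas phase, and a solvent model enters by single-point energies on them; each barrier stands above the separated molecules; the level is B3LYP-D3(BJ)/def2-SVP throughout, and the kind of energy is electronic. This step's barrier is 17.2 kcal/mol in a conductor-like polarizable continuum model of acetonitrile and 18.3 kcal/mol in the SMD (solvation model based on density) continuum model of acetonitrile; that makes a shift of +1.1 kcal/mol. In the class as counted, 208 steps, the shift of the barrier has +0.9 kcal/mol as its median and +0.4 kcal/mol to +1.4 kcal/mol as the span of eight in ten; this step is one of the counted; it lies within that span. Turning to a further step of this class, to get the barrier in the SMD model of acetonitrile, add 0.9 kcal/mol to the one in the conductor-like model of acetonitrile, plus or minus 0.5 kcal/mol, the span's greatest distance from the median; the margin is on the shift alone, not on how true either model is; with 0.5 kcal/mol of margin on 0.9 kcal/mol, eight cases of ten share the sign of the shift, while its size runs from +0.4 kcal/mol to +1.4 kcal/mol. Taking this step as the case, 17.2 kcal/mol plus 0.9 kcal/mol is 18.1 kcal/mol, and the calculation in the SMD model of acetonitrile has 18.3 kcal/mol; the gap, 0.2 kcal/mol, lies inside the margin; without the 0.9 kcal/mol of the rule the gap is 1.1 kcal/mol.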